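I start with the bonds in `Fc1ccccc1-[n:4]1[n:5][cH:2][n:6][n:3]1>>Fc1ccccc1[N-:4][N+:5]#[CH:2].[N:6]#[N:3]`. C2-N6 has to break, and N4-N3 has to break. The drawing shows no new bond between separate atoms. I walk the ring: N4, N5, C2, N6, N3, and back to N4. That makes five ring atoms. The fluorophenyl group stands on N4. Cutting both bonds leaves two fragments. N3 and N6 stay joined and leave as one molecule, drawn with a triple bond. N4, N5 and C2 stay joined as a chain, with the aryl group still on N4. In that chain, N5 carries the formal plus charge, N4 carries the formal minus charge, and C2-N5 is drawn triple.

As drawn, from left to right, this step is a loss of dinitrogen from a 2-substituted tetrazole to a nitrile imine.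

Now the open questions. How high is the saddle point on this path? Is that height a single number, or does it move with the kind of energy I count? Which way does each term push it? I fix my convention now: energies are given in electronic energy at ωB97M-V/def2-TZVP//B3LYP-D3(BJ)/def2-SVP in the gas phase and a barrier is counted from the reactant at its lowest located minimum, unless something else is named.

Bare electronic energy comes first. The step faces a barrier of 45.7 kcal/mol in electronic energy above the reactant at its lowest located minimum at ωB97M-V/def2-TZVP//B3LYP-D3(BJ)/def2-SVP in the gas phase.

Now the next term. Zero-point energy is the vibrational energy that a molecule keeps even in its lowest vibrational state. With it included, I arrive at a barrier of 41.6 kcal/mol in electronic energy with zero-point energy above the reactant at its lowest located minimum at ωB97M-V/def2-TZVP//B3LYP-D3(BJ)/def2-SVP in the gas phase.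

Enthalpy is the next kind. Here I write down a barrier of 42.4 kcal/mol in enthalpy above the reactant at its lowest located minimum at ωB97M-V/def2-TZVP//B3LYP-D3(BJ)/def2-SVP in the gas phase.

Free energy comes next, and I take the harmonic treatment of the modes to begin with. That gives a barrier of 40.6 kcal/mol in free energy (harmonic, 1 atm) above the reactant at its lowest located minimum at ωB97M-V/def2-TZVP//B3LYP-D3(BJ)/def2-SVP in the gas phase.

Now I swap the treatment of the low modes. The Grimme treatment brings me to a barrier of 40.9 kcal/mol in free energy (low modes after Grimme, 1 atm) above the reactant at its lowest located minimum at ωB97M-V/def2-TZVP//B3LYP-D3(BJ)/def2-SVP in the gas phase.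

The standard state is the last thing to change. I move the harmonic free energy to the other standard state and reach a barrier of 40.6 kcal/mol in free energy (harmonic, 1 M) above the reactant at its lowest located minimum at ωB97M-V/def2-TZVP//B3LYP-D3(BJ)/def2-SVP in the gas phase. The Grimme treatment at that standard state gives a barrier of 40.9 kcal/mol in free energy (low modes after Grimme, 1 M) above the reactant at its lowest located minimum at ωB97M-V/def2-TZVP//B3LYP-D3(BJ)/def2-SVP in the gas phase.

Now I check where the step leads. The step shows a reaction energy of 16.3 kcal/mol in electronic energy between the minima at the two ends of the path at B3LYP-D3(BJ)/def2-SVP in the gas phase. The step has a reaction energy of 18.6 kcal/mol in electronic energy between the minima at the two ends of the path at ωB97M-V/def2-TZVP//B3LYP-D3(BJ)/def2-SVP in the gas phase.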